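Start with what you can read off the drawing: `O=c1o[cH:4][cH:8][cH:7][cH:6]1.CS(=O)(=O)[C:2](C)=[CH2:5]>>CS(=O)(=O)[C@@:2]1(C)[C@@H:4]2OC(=O)[C@@H:6]([CH:7]=[CH:8]2)[CH2:5]1`. The first partner is a ring of six atoms that holds a ring oxygen and a carbonyl group. In that ring, C4 sits on the ring oxygen and C6 sits next to the carbonyl carbon, with C8 and C7 between them. In the second partner, C2 carries a sulfonyl group and a methyl group, while C5 is a bare methylene end. Two bonds form, C6-C5 and C4-C2, and none breaks. C2 therefore ends up as a quaternary centre.

As drawn, from left to right, this step is a Diels-Alder reaction of a 2-pyrone with an alkene.

What should you expect from these structures alone? The forecaster reasoned that the sulfonyl group would make C5 the electrophilic end of the alkene. It expected C6-C5 to change before C4-C2 because C2 must become a quaternary centre. The forecaster reasoned that a step with no breaking bond would run in one stage through a single transition state. The forecaster judged the ring to be a somewhat reluctant diene. It reasoned that one sulfonyl group would activate the alkene only modestly. The forecaster argued that both points and the methyl group on C2 would add to the barrier. The forecaster concluded that the transition state would be central, since the ring formation should release energy.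

Now walk the path with me. What follows is electronic energy at B3LYP-D3(BJ)/def2-SVP in the gas phase, with each barrier counted from the complex of the two partners, wherever nothing else is named. Bond orders are Wiberg bond orders in the IAO basis and charges are IAO charges. Keep your eye on C6-C5 and C4-C2 here: once 25% of the stretch of the path in which the bonds change lies behind, the electronic energy at B3LYP-D3(BJ)/def2-SVP in the gas phase has come to 16.1 kcal/mol above the complex of the two partners; C6-C5 measures 2.41 Å (bond order 0.15), C4-C2 measures 2.47 Å (0.13).

Where does the transition state lie? The transition state comes at 50% of the stretch of the path in which the bonds change.

How high is it? The calculation gives a 24.3 kcal/mol barrier in electronic energy above the complex of the two partners at ωB97M-V/def2-TZVP//B3LYP-D3(BJ)/def2-SVP in the gas phase. The path's own figure is a 21.8 kcal/mol barrier in electronic energy above the complex of the two partners at B3LYP-D3(BJ)/def2-SVP in the gas phase. The blind forecast of 24.0 kcal/mol for the barrier in electronic energy above the complex of the two partners at B3LYP-D3(BJ)/def2-SVP in the gas phase was 2.2 kcal/mol too high.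

On the place of this saddle point, the blind forecast that the transition state would be central holds: the two forming bonds have made 42% of their change in bond order at the transition state, on average: by that measure (under 40% early, over 60% late) it is central; where it lies on the way, in per cent of the stretch, is another measure.

Do C6-C5 and C4-C2 change one after the other? The blind forecast that C6-C5 would change before C4-C2 along the path does not hold: along the path C6-C5 and C4-C2 change together. Now the timing of each bond: C6-C5 has made half of its change by 54% of the stretch of the path in which the bonds change, and C4-C2 has made half of its change by 57% of that stretch. At the saddle point itself, C6-C5 and C4-C2 are about equally far along at the transition state.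

And the overall course of the step? The blind forecast that the path would run in one stage holds: the path runs in one stage.

Now return to C6-C5 and C4-C2: once 95% of the stretch of the path in which the bonds change lies behind, the electronic energy at B3LYP-D3(BJ)/def2-SVP in the gas phase has come to 5.6 kcal/mol below the complex of the two partners; C6-C5 measures 1.69 Å (bond order 0.89), C4-C2 measures 1.73 Å (0.86).

At 95% of that stretch the path is not yet at its end: the energy there lies 9.5 kcal/mol above the minimum at the product end of the path. For the step as a whole, the calculation finds a reaction energy of -15.1 kcal/mol in electronic energy between the minima at the two ends of the path at B3LYP-D3(BJ)/def2-SVP in the gas phase.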